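Which bonds have to be made, and which broken, in `O=[C:5]=[CH:1]Cl.CC(C)(C)OC[CH:8]=[O:3]>>CC(C)(C)OC[C@H:8]1[C@H:1](Cl)[C:5](=O)[O:3]1`?

As drawn, from left to right, this step is a [2+2] cycloaddition of a ketene with a carbonyl compound to a beta-lactone.

The bonds to be made are C1-C8 and C5-O3. Two bonds form, and none breaks outright. C1-C5 drops to a single bond, and C8-O3 drops to a single bond.

What are the two molecules that carry these atoms? The ketene `O=[C:5]=[CH:1]Cl` is a short chain of three heavy atoms joined by double bonds: an oxygen atom, then C5, then C1. C5 has these two double bonds and nothing else. C1 bears one hydrogen atom and one chlorine atom. The aldehyde `CC(C)(C)OC[CH:8]=[O:3]` has its carbonyl group in C8 and O3. C8 bears one hydrogen atom and a methylene group, and that methylene group carries a tert-butoxy group through an ether oxygen. O3 has no partner other than C8.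

Which atom of one molecule meets which atom of the other? The chlorine-bearing carbon C1 of the ketene bonds to the aldehyde carbon C8, a new carbon-carbon link. The central ketene carbon C5 bonds to the aldehyde oxygen O3, a new carbon-oxygen link.

What is new in the product? `CC(C)(C)OC[C@H:8]1[C@H:1](Cl)[C:5](=O)[O:3]1` holds a four-membered ring of C1, C5, O3 and C8, with O3 as its one ring oxygen. C5 is now the carbonyl carbon of the ring ester, C1 bears its hydrogen and chlorine atoms as a ring carbon, and C8 bears its hydrogen atom and the tert-butoxymethyl chain. C1 and C8 are both drawn as stereocentres.

Gas phase, electronic energies, barriers from the separated molecules; the geometries come from B3LYP-D3(BJ)/def2-SVP.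

11.6 kcal/mol at B3LYP-D3(BJ)/def2-SVP, 14.4 kcal/mol at B3LYP-D3(BJ)/def2-TZVP: this step's barrier moves by +2.8 kcal/mol between the two.

The class's own record, 357 steps computed alike: a median move of +3.0 kcal/mol, eight of ten from +2.2 kcal/mol to +4.1 kcal/mol: this step lies inside that span.

A next step of this class computed alike: its barrier at B3LYP-D3(BJ)/def2-SVP plus the class's median, give or take 1.1 kcal/mol, is what to expect at B3LYP-D3(BJ)/def2-TZVP: it held in eight of ten or more of these steps.

On this step itself 11.6 kcal/mol with the median added gives 14.6 kcal/mol, 0.2 kcal/mol from the 14.4 kcal/mol at B3LYP-D3(BJ)/def2-TZVP: within that allowance.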